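`CC[C@@H:7]([CH2:5]C(=O)C(F)(F)F)[O:3][C:2](SC)=[S:6]`

C7 carries an ethyl group, a hydrogen and O3. O3 is bonded to C2, which bears a methylthio group and the thiocarbonyl sulfur S6. C5 sits next to C7 and carries H5 and a ketone, whose far side is a trifluoromethyl group.

The step as drawn: `CC[C@@H:7]([CH2:5]C(=O)C(F)(F)F)[O:3][C:2](SC)=[S:6]>>CC/[CH:7]=[CH:5]/C(=O)C(F)(F)F.CS[C:2](=[O:3])[SH:6]`.

The step drawn here, read from left to right, is a Chugaev elimination.

Reading the drawing: H5-S6 forms, H5-C5 breaks and C7-O3 breaks. C5-C7 rises to a double bond, O3-C2 rises to a double bond and C2-S6 drops to a single bond. At the transition state the reacting atoms form a ring of six atoms, s-cis: the oxygen of the non-reacting carbonyl group on C5 stands on the same side of its bond to C5 as the forming double bond C5-C7.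

The forecaster reasoned that the ketone would make H5 distinctly acidic. It expected the trifluoromethyl group to amplify that effect. The s-cis geometry should let the carbonyl stabilize the partial charge at C5. The barrier should then sit noticeably below that of an unactivated case. The forecaster reasoned that a strong carbonyl forming from a weaker thiocarbonyl would outweigh the lost bonds. A new conjugated alkene should help too. The electronic reaction energy should therefore be downhill.

How high is the climb? The level is ωB97M-V/def2-TZVP//B3LYP-D3(BJ)/def2-SVP in the gas phase, the energies are given in electronic energy and a barrier is counted from the reactant at its lowest located minimum, unless something else is named. Counted that way, the calculation gives a barrier of 36.6 kcal/mol at ωB97M-V/def2-TZVP//B3LYP-D3(BJ)/def2-SVP in the gas phase, in electronic energy, above the reactant at its lowest located minimum. The blind forecast of 27.0 kcal/mol for the barrier in electronic energy above the reactant at its lowest located minimum at ωB97M-V/def2-TZVP//B3LYP-D3(BJ)/def2-SVP in the gas phase came out 9.6 kcal/mol too low.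

Now the other kinds of energy for the same saddle point. Zero-point energy comes next, with a barrier of 31.5 kcal/mol at ωB97M-V/def2-TZVP//B3LYP-D3(BJ)/def2-SVP in the gas phase, in electronic energy with zero-point energy, above the reactant at its lowest located minimum. Enthalpy then gives a barrier of 31.7 kcal/mol at ωB97M-V/def2-TZVP//B3LYP-D3(BJ)/def2-SVP in the gas phase, in enthalpy, above the reactant at its lowest located minimum. Free energy brings a barrier of 30.0 kcal/mol at ωB97M-V/def2-TZVP//B3LYP-D3(BJ)/def2-SVP in the gas phase, in free energy (harmonic, 1 atm), above the reactant at its lowest located minimum.

The treatment of low modes after Grimme gives each vibration an entropy between that of a harmonic oscillator and that of a free rotor, closer to the rotor the softer the vibration, and it keeps zero-point energy and enthalpy harmonic. With that treatment the calculation arrives at a barrier of 30.7 kcal/mol at ωB97M-V/def2-TZVP//B3LYP-D3(BJ)/def2-SVP in the gas phase, in free energy (low modes after Grimme, 1 atm), above the reactant at its lowest located minimum.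

The standard state is the last thing to switch. The harmonic treatment then has a barrier of 30.0 kcal/mol at ωB97M-V/def2-TZVP//B3LYP-D3(BJ)/def2-SVP in the gas phase, in free energy (harmonic, 1 M), above the reactant at its lowest located minimum. The low-mode treatment has a barrier of 30.7 kcal/mol at ωB97M-V/def2-TZVP//B3LYP-D3(BJ)/def2-SVP in the gas phase, in free energy (low modes after Grimme, 1 M), above the reactant at its lowest located minimum.

Where does the count start? Everything so far starts from the reactant at its lowest located minimum. The end of the path is a starting point of its own, and there the calculation has a barrier of 33.8 kcal/mol at ωB97M-V/def2-TZVP//B3LYP-D3(BJ)/def2-SVP in the gas phase, in electronic energy, above the minimum at the reactant end of the path.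

Last, where the step leads. The blind forecast of -8.0 kcal/mol for the reaction energy in electronic energy between the separate, relaxed molecules of the two sides at ωB97M-V/def2-TZVP//B3LYP-D3(BJ)/def2-SVP in the gas phase came out 18.3 kcal/mol too low. The step shows a 10.3 kcal/mol reaction energy at ωB97M-V/def2-TZVP//B3LYP-D3(BJ)/def2-SVP in the gas phase, in electronic energy, between the separate, relaxed molecules of the two sides. It also carries a 2.7 kcal/mol reaction energy at ωB97M-V/def2-TZVP//B3LYP-D3(BJ)/def2-SVP in the gas phase, in electronic energy, between the minima at the two ends of the path. Its third figure is a 0.6 kcal/mol reaction energy at B3LYP-D3(BJ)/def2-SVP in the gas phase, in electronic energy, between the minima at the two ends of the path.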